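I take the drawing as it stands: `C1CCCCC1c1cc(Sc2c(cc(NC(=O)C(=O)O)cc2C)C)c[c:7]c1OC[CH:1]=[CH2:5]>>C1Oc2[c:7](cc(cc2C2CCCCC2)Sc2c(C)cc(NC(C(O)=O)=O)cc2C)[CH2:5][CH:1]1`. C7 is a ring carbon with no hydrogen on it, and it carries the radical. One neighbour of C7 bears the oxygen of the allyl group. The other neighbour bears hydrogen. Next to the oxygen-bearing carbon sits the ring carbon with the cyclohexyl group. Sulfur stands on this ring too, and it links to a second aromatic ring with two methyl groups and a side chain tipped by a carboxylic acid. Out from the oxygen I count a methylene, then C1, then C5. C1 and C5 share the double bond, and C5 is the terminal methylene.

Now the changes. C5-C7 forms. C5-C1 falls to a single bond. In the product C1 carries the radical, and C5 is a methylene between C7 and C1. In kind, the step is an attack of an aryl radical on an allyl group that makes a six-membered ring.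

Two things are open. How close are C5 and C7 at the saddle point? How much has C5-C1 stretched there?

The optimised structure shows C5-C7 of length 2.33 Å at the saddle point. For comparison, I set beside it C5-C7 measuring 1.51 Å at the product end of the path. For the double bond I line up three pictures: C5-C1 measuring 1.32 Å in the path's first minimum, C5-C1 measuring 1.34 Å in the transition state and C5-C1 measuring 1.48 Å at the product end of the path.

Now the energies: counting starts at the minimum at the start of the path, with gas-phase electronic energy. The neural network potential OrbMol v2 yielded the structures and energies. How high is the climb to this saddle point? The calculation returns a barrier of 8.1 kcal/mol. And where does the step finish? I write down a reaction energy of -38.2 kcal/mol between the path's two minima. The barrier rests on one initial conformer. The potential aims to copy ωB97M-V with def2-TZVPD.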